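The bonds that have to be made and broken between labelled atoms stand in the drawn step `FC(F)[C:5]1=[C:7](C(F)(F)F)[O:3][C:9](=[O:6])[C:8]1=[O:2]>>[O+:6]#[C-:9].FC(F)[C:5]([C:7](C(F)(F)F)=[O:3])=[C:8]=[O:2]`.

The step drawn here, read from left to right, is a loss of carbon monoxide from a furan-2,3-dione to an alpha-oxoketene.

O3-C9 and C9-C8 break, and both bonds belong to the same carbon, C9. No bond forms between two atoms that are unconnected in the reactant `[O:6]=[C:9]1[O:3][C:7](C(F)(F)F)=[C:5](C(F)F)[C:8]1=[O:2]`. This reactant is a five-membered ring with one ring oxygen. In it, O3 links C7 to C9, C9 carries O6 by a double bond, C8 carries O2 by a double bond, and C5 and C7 share the ring's carbon-carbon double bond. C5 bears a difluoromethyl group and C7 a trifluoromethyl group. One product, `[C-:9]#[O+:6]`, is carbon monoxide, made up of C9 and O6: a triple bond joins them, with a formal negative charge on C9 and a formal positive charge on O6. The other product, `[O:2]=[C:8]=[C:5]([C:7](=[O:3])C(F)(F)F)C(F)F`, is an open chain. In it, C5-C7 drops to a single bond and C8-C5 rises to a double bond. C8 is the central carbon of the ketene, between C5 and O2. O3-C7 rises to a double bond, and C7 is a ketone carbon between C5 and the trifluoromethyl group.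

Each reaction energy is taken between the separate, relaxed molecules of the two sides; the comparison is of electronic energies in the gas phase; the geometries come from B3LYP-D3(BJ)/def2-SVP and stay the same at both levels. This step's reaction energy reads 14.6 kcal/mol at B3LYP-D3(BJ)/def2-SVP and 7.7 kcal/mol at ωB97M-V/def2-TZVP, a shift of -6.9 kcal/mol. In this class, with 350 steps counted, the shift has its median at -8.0 kcal/mol; -8.7 kcal/mol to -6.3 kcal/mol holds eight of ten; this step, one of those counted, lies inside that span. On a further step of the class, its reaction energy at B3LYP-D3(BJ)/def2-SVP less 8.0 kcal/mol stands for the one at ωB97M-V/def2-TZVP, give or take 1.7 kcal/mol, as far as that span reaches from the median; the margin tells how well the one level can stand in for the other in this class, not how accurate either is. This step by the rule: 14.6 kcal/mol less 8.0 kcal/mol comes to 6.6 kcal/mol; the calculation at ωB97M-V/def2-TZVP has 7.7 kcal/mol; 1.1 kcal/mol apart, inside the margin.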